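`Br[C:9]([CH:1]=[CH2:3])=[CH2:8].O=C1OCC[C:7]1=[CH2:4]`

Two carbon-carbon bonds have to be made: C3-C4 forms between a methylene end of the diene and the methylene end of the alkene, and C8-C7 forms between the other methylene end of the diene and the ring carbon of the alkene. In the same step, C3-C1 drops to a single bond, C9-C8 drops to a single bond, C4-C7 drops to a single bond, and C1-C9 rises to a double bond. The diene is `Br[C:9]([CH:1]=[CH2:3])=[CH2:8]`, an open chain of four carbons in the sequence C8, C9, C1, C3. C8 and C3 are its two methylene ends, and C1 carries one hydrogen. Bromine stands on C9, an inner carbon of the chain, bonded to C8. The alkene is `O=C1OCC[C:7]1=[CH2:4]`, a five-membered lactone whose ring holds the carbonyl carbon, the ring oxygen, two methylene carbons and C7. C7 is bonded directly to the carbonyl carbon and carries C4 as an exocyclic methylene. C4 bears two hydrogens and no other group. The reacting atoms form a ring of six atoms at the transition state, which is endo. The product is `O=C1OCC[C@:7]12[CH2:8][C:9](Br)=[CH:1][CH2:3][CH2:4]2`, a spiro compound. Its new six-membered ring runs from C7 through C8, C9, C1, C3 and C4 back to C7. C7 is the spiro carbon, shared by this ring and the lactone. Its four neighbours are the carbonyl carbon, a lactone methylene, C8 and C4, and it is drawn as a single stereocentre. The carbonyl group and the ring oxygen remain in the lactone. Bromine remains on C9, which now forms the ring's one double bond with C1. C8 is a methylene between C9 and the spiro carbon, and C3 and C4 are two adjacent methylenes in the new ring.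

As drawn, this reaction is a Diels-Alder reaction; a card of that class is counted over 43 such reactions that we have computed ourselves, each with a path that joins its two ends; all of them are computed here along the path that puts the dienophile's carbonyl, cyano or nitro group endo (under the diene, towards its two inner carbons) and places the carbon that bears it 1,3 to the diene's substituted carbon on the new ring, and pair a 2-substituted open-chain diene with a 1,1-disubstituted alkene. The level is ωB97M-V/def2-TZVP//B3LYP-D3(BJ)/def2-SVP in the gas phase, the energies are electronic, and a barrier counts from the separated molecules. The card's barriers have a median of 16.9 kcal/mol; eight of ten lie between 14.4 kcal/mol and 19.2 kcal/mol. As an estimate for a member left out, the median of the others has a mean absolute error of 1.6 kcal/mol; for 63% of the members it lies within two kcal/mol. The card's estimate for this reaction, made without it, comes to 16.9 kcal/mol. The calculation gives a barrier of 19.1 kcal/mol. This barrier lies at the upper edge of the span in which eight of ten of the card's barriers lie. The estimate came out 2.2 kcal/mol too low, a miss larger than the card's mean error of 1.6 kcal/mol. At the saddle point, C3-C4 measures 1.98 Å to 2.11 Å in eight of ten of the card's reactions, 2.04 Å by the card's estimate and 2.11 Å in the calculation; C8-C7 measures 2.44 Å to 2.68 Å in eight of ten of the card's reactions, 2.56 Å by the card's estimate and 2.48 Å in the calculation. By how far its bonds have changed, this is an early transition state.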